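Here is what we have on the board today: `N/[N:3]=[CH:5]/[C:8](=O)[CH3:2]>>N[N:3]([CH:5]=[C:8]=O)[CH3:2]`.

The forecaster thought of a methyl group moving from one end of a three-atom chain to the other. Let us take that slowly and read the drawing with it. C2 is the methyl carbon, and on the left it is bonded to the carbonyl carbon C8. C8 is joined to C5, C5 is double-bonded to N3, and N3 carries the amino nitrogen. On the right C2 is bonded to N3, and C8 is the middle carbon of a ketene. C2-N3 forms and C2-C8 breaks. C8-C5 rises to a double bond and C5-N3 drops to a single bond. Four atoms take part in this: C2, C8, C5 and N3.

The forecaster pictured a four-centre transition state with C2 bridging C8 and N3. It reasoned that a saturated carbon has only one orbital for bonding and cannot bridge two centres well. Both partial bonds should therefore be long and weak. The forecaster concluded that no cyclic stabilisation would offset the electronic cost. It argued that the amino group on N3 should help N3 accept the methyl. It also argued that the oxygen on C8 should help C8 release it. Neither effect should remove the basic difficulty, and the forecaster expected a barrier in the range where such shifts sit.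

The forecaster then turned to the two ends of the step. It judged that the product should lie above the conjugated reactant. The forecaster reasoned that an endothermic step should push the transition state toward the product side. It expected C2-C8 to be well stretched and C2-N3 to be already comparably short. It concluded that the transition state would be late.

Now we open the calculation and take its results one at a time. The saddle point on our board carries a single imaginary frequency of 680i cm-1, and the path runs in one stage. Next we want the height of that saddle. What follows is electronic energy at M06-2X/def2-TZVP on geometries from B3LYP-D3(BJ)/def2-SVP in the gas phase wherever nothing else is named, with each barrier counted from the minimum at the reactant end of the path. For this shift the calculation gives a barrier of 94.8 kcal/mol in electronic energy above the minimum at the reactant end of the path at M06-2X/def2-TZVP//B3LYP-D3(BJ)/def2-SVP in the gas phase. The blind forecast of 62.0 kcal/mol for the barrier in electronic energy above the minimum at the reactant end of the path at M06-2X/def2-TZVP//B3LYP-D3(BJ)/def2-SVP in the gas phase lies 32.8 kcal/mol under the calculated value. Between the two ends of the step we have a reaction energy of 29.3 kcal/mol in electronic energy between the minima at the two ends of the path at M06-2X/def2-TZVP//B3LYP-D3(BJ)/def2-SVP in the gas phase.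

Let us go to the geometry and begin with the bond that breaks. The optimised structures have C2-C8 at 1.52 Å at the reactant end of the path and C2-C8 at 2.23 Å at the transition state. The forecast of 2.15 Å for C2-C8 is 0.08 Å shorter than the calculated value and counts as a hit. On the forming bond we find C2-N3 at 1.45 Å at the product end of the path and C2-N3 at 2.12 Å at the transition state. The forecast of 2.05 Å for C2-N3 is 0.07 Å shorter than the calculated value and counts as a hit.

Lengths are one view of the saddle point, and the electrons give us another. The bond orders are of Wiberg's kind, in the IAO basis and the charges are IAO charges, at B3LYP-D3(BJ)/def2-SVP. For the two bonds to the methyl carbon we read a bond order of 0.45 for C2-N3 at the transition state and a bond order of 0.31 for C2-C8. Along the chain we read a bond order of 1.49 for C8-C5 and a bond order of 1.17 for C5-N3.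

We can write the charges beside these, atom by atom. The methyl carbon has a charge of -0.44 e on C2 at the reactant end of the path and a charge of -0.48 e on C2 at the transition state. The carbonyl carbon has a charge of 0.36 e on C8 at the reactant end of the path and a charge of 0.36 e on C8 at the transition state. The nitrogen has a charge of -0.12 e on N3 at the reactant end of the path and a charge of -0.07 e on N3 at the transition state.

How far has each bond come at the saddle point? C2-N3 stands at 44% of its change in bond order, and C2-C8 stands at 69% of its change in bond order. At the transition state, C2-C8 is further along than C2-N3. On average the two forming and breaking bonds stand at 56% of their change in bond order at the transition state, and the calculation adds a synchronicity of 0.77 at the transition state. We can also look at the motion across the saddle. Of the stretching of the two forming and breaking bonds in the imaginary mode, C2-C8 makes up 70%.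

Now the look of the saddle point as a whole. The blind forecast that the transition state would be late does not hold: the transition state is central.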